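`Cl[C:8]#[N+:3][O-:1].CC/[CH:5]=[N:7]/C`

Take the ring of five reacting atoms: O1, N3 and C8 from one partner, C5 and N7 from the other. Here is the step as drawn: `Cl[C:8]#[N+:3][O-:1].CC/[CH:5]=[N:7]/C>>CC[C@@H:5]1[O:1][N:3]=[C:8](Cl)[N:7]1C`. As drawn, from left to right, this step is a 1,3-dipolar cycloaddition of a nitrile oxide to an imine.

On the left, the nitrile oxide `[O-:1][N+:3]#[C:8]Cl` is a chain: chlorine on C8, C8 triple-bonded to N3, N3 bonded to O1. N3 carries a formal positive charge and O1 a formal negative one. The imine `CC/[CH:5]=[N:7]/C` has C5 double-bonded to N7. C5 also carries an ethyl group and one hydrogen, and N7 carries a methyl group. On the right, the product `CC[C@@H:5]1[O:1][N:3]=[C:8](Cl)[N:7]1C` is a five-membered ring that runs O1, N3, C8, N7, C5 and back to O1. The chlorine stays on C8, the ethyl group on C5 and the methyl group on N7. Neither formal charge remains in the drawing. Two bonds form: C8-N7 and O1-C5. C8-N3 drops to a double bond and N7-C5 drops to a single bond.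

To follow the step along its path, two things need saying. What follows is electronic energy at B3LYP-D3(BJ)/def2-SVP in the gas phase, with each barrier counted from the complex of the two partners, wherever nothing else is named. Charges are IAO charges and bond orders are Wiberg bond orders in the IAO basis.

Look at the pairs C8-N7 and O1-C5, the two bonds that have to form. 2% of the way along the stretch of the path in which the bonds change, the electronic energy at B3LYP-D3(BJ)/def2-SVP in the gas phase lies 6.4 kcal/mol above the complex of the two partners; C8-N7 measures 2.37 Å (bond order 0.09), O1-C5 measures 2.73 Å (0.04).

Where does the transition state lie? 19% of the stretch of the path in which the bonds change lies before the transition state. How high does it stand? The calculation gives a barrier of 9.1 kcal/mol at B3LYP-D3(BJ)/def2-SVP in the gas phase, in electronic energy, above the complex of the two partners. Beside that figure stands a barrier of 11.8 kcal/mol at ωB97M-V/def2-TZVP//B3LYP-D3(BJ)/def2-SVP in the gas phase, in electronic energy, above the complex of the two partners. Is the transition state early or late? Early or late is judged here by the bond orders: on average the two forming bonds have come 19% of their way at the transition state (early under 40%, late over 60%), which makes it early; the place on the way, in per cent of the stretch, is a second measure.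

Both new bonds join one partner to the other: N7 goes to C8 and C5 goes to O1. Do C8-N7 and O1-C5 change together or one after the other? Along the path C8-N7 changes before O1-C5. Each new bond has its own mark on the path: C8-N7 reaches half of its change at 32% of the stretch of the path in which the bonds change, and O1-C5 reaches half of its change at 67% of that stretch. The path runs in two stages through a single transition state, with no minimum between them.

Now return to C8-N7 and O1-C5 once more. 98% of the way along the stretch of the path in which the bonds change, the electronic energy at B3LYP-D3(BJ)/def2-SVP in the gas phase lies 38.0 kcal/mol below the complex of the two partners; C8-N7 measures 1.41 Å (bond order 1.04), O1-C5 measures 1.48 Å (0.89). The point at 98% of that stretch is not the path's end: its energy stands 5.9 kcal/mol above the minimum at the product end of the path. The step as a whole carries a -43.9 kcal/mol reaction energy at B3LYP-D3(BJ)/def2-SVP in the gas phase, in electronic energy, between the minima at the two ends of the path.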